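I begin with the drawing. One molecule, `[CH2:2]=[C:4]=N`, has a bare methylene end at C2, double-bonded to C4, and C4 carries the nitrogen through a second double bond. The other molecule, `[H]/N=C(/C)[CH2:7][CH3:8]`, has a carbon-nitrogen double bond whose carbon bears a methyl group and an ethyl group. C7 is the methylene of that ethyl group, right next to the carbon of the double bond. C8 is its methyl end.

Now I follow the hydrogens. H8 travels from C8 to C2. H7 travels from C7 to C4. I write that down bond by bond: C2-H8 and C4-H7 form, and C8-H8 and C7-H7 break. C7-C8 rises to a double bond. C2-C4 drops to a single bond. That leaves `[H]/N=[CH:4]/[CH3:2]` and `[H]/N=C(/C)[CH:7]=[CH2:8]` as the products. At the saddle point the reacting atoms form a ring of six atoms: C2, H8, C8, C7, H7 and C4.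

I fix the geometries next. The saddle point and the minima on both sides were optimised at B3LYP-D3(BJ)/def2-SVP. Each other level is a single point on those geometries. I have three questions. How high is the barrier at the geometry's own level? What does each other level give for the barrier and the reaction energy? How large is each shift?

Barriers are counted from the separated molecules; unless something else is named they are given in electronic energy, in the gas phase, at B3LYP-D3(BJ)/def2-SVP. The calculation gives a barrier in electronic energy above the separated molecules at B3LYP-D3(BJ)/def2-SVP in the gas phase that comes to 46.9 kcal/mol. For the two sides of the step it finds a -4.4 kcal/mol reaction energy in electronic energy between the separate, relaxed molecules of the two sides at B3LYP-D3(BJ)/def2-SVP in the gas phase.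

I take the next level now. This single point yields a barrier in electronic energy above the separated molecules at M06-2X/def2-TZVP//B3LYP-D3(BJ)/def2-SVP in the gas phase that comes to 57.3 kcal/mol. The two sides come out with a -3.1 kcal/mol reaction energy in electronic energy between the separate, relaxed molecules of the two sides at M06-2X/def2-TZVP//B3LYP-D3(BJ)/def2-SVP in the gas phase. I write down the shift before moving on. Set against B3LYP-D3(BJ)/def2-SVP, M06-2X/def2-TZVP//B3LYP-D3(BJ)/def2-SVP raises the barrier, counted from the separated molecules, by 10.4 kcal/mol, both in electronic energy in the gas phase.

That leaves one single point. Here I read a barrier in electronic energy above the separated molecules at ωB97M-V/def2-TZVP//B3LYP-D3(BJ)/def2-SVP in the gas phase that comes to 57.4 kcal/mol. The two sides of the step have a -3.9 kcal/mol reaction energy in electronic energy between the separate, relaxed molecules of the two sides at ωB97M-V/def2-TZVP//B3LYP-D3(BJ)/def2-SVP in the gas phase. One shift remains. Set against B3LYP-D3(BJ)/def2-SVP, ωB97M-V/def2-TZVP//B3LYP-D3(BJ)/def2-SVP raises the barrier, counted from the separated molecules, by 10.5 kcal/mol, both in electronic energy in the gas phase.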